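`[Au+:3]<-1(<-[C:5](c2cc(ccc2[NH2:1])N2CCC(CC2)C)#[C:4]1C)<-[P:2](C1CCCCC1)(c1c(-c2c(cccc2OC)OC)cccc1)C1CCCCC1`

The organic partner is an aniline with its amino nitrogen N1 on one ring carbon, a propynyl group on the adjacent ring carbon, and a methylpiperidine attached through its nitrogen at the ring position para to N1; the alkyne carbons C5 and C4 are held side-on by the gold atom Au3, and C4 bears the methyl group. The step reads `[Au+:3]<-1(<-[C:5](c2cc(ccc2[NH2:1])N2CCC(CC2)C)#[C:4]1C)<-[P:2](C1CCCCC1)(c1c(-c2c(cccc2OC)OC)cccc1)C1CCCCC1>>[Au:3](<-[P:2](C1CCCCC1)(C1CCCCC1)c1c(-c2c(cccc2OC)OC)cccc1)[C:5]1c2c([NH2+:1][C:4]=1C)ccc(N1CCC(C)CC1)c2`. What happens here is the attack of an ortho heteroatom on an aryl alkyne bound to gold. In the starting complex Au3 bears a dimethoxybiphenylyl dicyclohexylphosphine. The source of the geometries and energies is OrbMol v2, a neural network potential. The system is a cation with one charge, treated without a counterion. By the drawing, C4-N1 forms, and Au3-C4 breaks. In the end structure N1, C4, C5 and two aryl carbons form a new ring fused to the arene, Au3 sits on C5 alone, and N1 is an ammonium nitrogen.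

The forecaster was given the structures, the type of step, the method and a remark on the start, but no number. The forecaster took the metal to polarise the alkyne, and judged the phosphine a strong donor with no direct role at the forming bond, one that tempered the electrophilicity of the alkyne a little while stabilising the final gold-vinyl bond. It reasoned that N1 had to reach the distal carbon C4 in an endo closure, and that the rigid aryl tether made this awkward, with a poor attack angle and a strong bend of the alkyne. The piperidine nitrogen para to N1 was thought to enrich the nucleophile and help carry the developing positive charge, which ought to ease the climb. The methyl on C4 seemed to add a slight steric cost, yet also to favour positive charge at C4, encouraging gold to slip onto C5. It therefore judged the barrier middling, mostly the cost of bending and slipping, with nothing around the isolated cation to stabilise the localised ammonium charge. The end was judged only somewhat downhill, as the strained ring, the tetrahedral N1 and the lost aniline conjugation stood against a new carbon-nitrogen sigma bond and a strong gold-carbon sigma bond. The saddle was pictured as early to central, with gold already largely slipped onto C5.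

OrbMol v2 imitates ωB97M-V/def2-TZVPD, and a small network trained at that level on similar steps corrected the electronic energies. Zero-point energy is left out of the electronic energies. Gas-phase electronic energy is meant, measured from the starting minimum, save where noted. The step has a 13.1 kcal/mol barrier in electronic energy. One initial conformer lies behind the barrier. The same climb comes to an activation barrier of 13.3 kcal/mol in free energy (298 K, one atmosphere, Grimme's treatment of low modes). The thermal terms were taken from the uncorrected potential. The end lies 6.5 kcal/mol below the start in electronic energy, and in free energy at 298 K, the end minus the start is -2.7 kcal/mol. That leaves 19.6 kcal/mol in electronic energy for the reverse step. The guess for the barrier in electronic energy, 13.0 kcal/mol, was 0.1 kcal/mol too low, and the guess for end minus start in electronic energy, -8.0 kcal/mol, ended up 1.5 kcal/mol too low. The geometry follows the new ring as it closes. C4-N1 runs from 2.31 Å in the transition state to 1.52 Å at the end, and the forecast of 1.98 Å for C4-N1 at the saddle proved 0.33 Å too short. Au3-C4 passes from 2.27 Å through 2.80 Å at the transition state to 3.11 Å, and the guess for Au3-C4 at the saddle, 2.85 Å, ended up 0.05 Å too long. The metal meanwhile settles onto C5. Au3-C5 is 2.31 Å at the start, 2.11 Å at the saddle point and 2.06 Å at the end, and C5-C4 goes from 1.23 Å through 1.26 Å at the transition state to 1.33 Å. The angle Au3-C5-C4 moves from 73° through 110° in the transition structure to 132°, and the angle P2-Au3-C5 moves from 173° at the saddle to 174° at the end.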